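How much of a barrier hangs on one group at the ring carbon that carries sulfur? Take the sulfoxide `CN(C)C(=O)[C:5]1([S@@:3](C)=[O:8])CCC[CH2:9]1`, a cyclopentane ring with a methylsulfinyl group and a dimethylcarbamoyl group both on C5. Its partner, `C[S@:3](=[O:8])[C:5]1(C#N)CCC[CH2:9]1`, has a cyano group in place of the dimethylcarbamoyl group, and nothing else differs. The step for the dimethylcarbamoyl member is `CN(C)C(=O)[C:5]1([S@@:3](C)=[O:8])CCC[CH2:9]1>>CN(C)C(=O)[C:5]1=[CH:9]CCC1.C[S:3][OH:8]`. H9 moves from C9 to O8, so H9-O8 forms and H9-C9 breaks. C5-S3 breaks in the same step, S3-O8 drops to a single bond, and C9-C5 rises to a double bond. The cyano member goes through the same bond changes. The changed group sits on C5, an atom that loses its bond to S3 and ends up in the new double bond.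

That leaves several open questions. How high is the barrier with each group? Does C5-S3 stand at a different stage in the two transition states? How do H9-C9 and H9-O8 compare within each member? Does the charge on any reacting atom shift? And where does each step end?

Unless something else is named, an energy here is an electronic energy at ωB97M-V/def2-TZVP on geometries from B3LYP-D3(BJ)/def2-SVP in the gas phase and a barrier is counted from the reactant at its lowest located minimum. On the barrier itself, going from the cyano member to the dimethylcarbamoyl member raises the barrier in electronic energy above the reactant at its lowest located minimum at ωB97M-V/def2-TZVP//B3LYP-D3(BJ)/def2-SVP in the gas phase by 2.0 kcal/mol, from 31.5 kcal/mol to 33.5 kcal/mol.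

Now the transition states of both members. The bond orders are of Wiberg's kind, in the IAO basis and the charges are IAO charges, at B3LYP-D3(BJ)/def2-SVP. The changed group sits on C5. The bond to ask about is C5-S3, then H9-C9 and H9-O8. Laid side by side, the two members are about the same in the share of its change in bond order that H9-O8 has made, the share of its change in bond order that H9-C9 has made, the share of its change in bond order that C5-S3 has made, the charge on H9, the charge on C9, the charge on C5 and the charge on O8, all at the transition state. Now take H9 member by member: at the transition state of the dimethylcarbamoyl member, H9-O8 and H9-C9 are about equally far along, and at the transition state of the cyano member, H9-C9 and H9-O8 are about equally far along. Along the reaction path, the transition state is central in both members. One atom gets a line of its own: the charge on S3 at the transition state of the dimethylcarbamoyl member, 0.60 e, is more negative than that at the transition state of the cyano member, 0.63 e.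

The step ends with `CN(C)C(=O)C1=CCCC1` or `N#CC1=CCCC1`, each beside `CSO`. For these two ends, the reaction energy in electronic energy between the separate, relaxed molecules of the two sides at ωB97M-V/def2-TZVP//B3LYP-D3(BJ)/def2-SVP in the gas phase for the cyano member, 15.0 kcal/mol, is lower than that for the dimethylcarbamoyl member, 17.2 kcal/mol. The calculation also gives the barrier at a second level, and there the barrier in electronic energy above the reactant at its lowest located minimum at B3LYP-D3(BJ)/def2-SVP in the gas phase for the dimethylcarbamoyl member, 20.7 kcal/mol, is higher than that for the cyano member, 17.1 kcal/mol.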